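`c1ccc([CH:7]2[CH:9]=[CH:8][CH:2]=[CH:5]2)cc1>>c1ccc([C:7]2=[CH:9][CH:8]=[CH:2][CH2:5]2)cc1`

`COC(=O)[CH:7]1[CH:9]=[CH:8][CH:2]=[CH:5]1>>COC(=O)[C:7]1=[CH:9][CH:8]=[CH:2][CH2:5]1`

Each of the two reactions drawn here, read from left to right, is a [1,5]-sigmatropic hydrogen shift.

The single change between the two structures is the group on C7: the phenyl member carries a phenyl group there, and the methoxycarbonyl member carries a methoxycarbonyl group, bonded through its carbonyl carbon. The rest of the two drawings is the same. Each reactant is a cyclopentadiene, a five-membered carbon ring running C7, C9, C8, C2, C5 and back to C7. In it C7 is the one saturated ring atom, bearing the hydrogen H7 as well as the group, while C9-C8 and C2-C5 are drawn as double bonds. In both members H7-C7 breaks and H7-C5 forms, so H7 passes to C5, a ring neighbour of C7. In the same step C7-C9 and C8-C2 each rise to a double bond, and C9-C8 and C2-C5 each drop to a single bond. The varied group sits directly on a reacting atom, C7, the atom whose bond to H7 breaks. Each product is again a cyclopentadiene, now with C5 as the saturated methylene carbon and C7, still bearing the group, doubly bonded to C9.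

The geometries come from the gas phase for both media; both members' barriers are counted from the reactant at its lowest located minimum; two barriers that lie 1.0 kcal/mol or less apart count as too close to call; all barriers here are electronic energies from one level, B3LYP-D3(BJ)/def2-SVP. For the phenyl member the barrier in the gas phase is 23.0 kcal/mol, for the methoxycarbonyl member it is 21.2 kcal/mol; the methoxycarbonyl member's is the lower by 1.8 kcal/mol. The phenyl member's barrier stands at 22.0 kcal/mol and the methoxycarbonyl member's at 21.1 kcal/mol in a conductor-like polarizable continuum model of acetonitrile, a gap of 0.9 kcal/mol: too close to call. Between the gas phase and the conductor-like model of acetonitrile the two barriers move by -1.0 kcal/mol (the phenyl member) and -0.1 kcal/mol (the methoxycarbonyl member); with its sign, as the methoxycarbonyl member's barrier less the phenyl member's, the gap reads -1.8 kcal/mol and then -0.9 kcal/mol: a move of 0.9 kcal/mol. For the 155 pairs counted in this class, which 114 reactions make up, a barrier's move has a median size of 0.4 kcal/mol, a gap's move one of 0.2 kcal/mol, and eight of ten gaps move by no more than 0.6 kcal/mol; where the gap is called in the gas phase, in 61 pairs, the order holds in the conductor-like model of acetonitrile in 56, turns in none and is too close to call in 5; this pair is one of those counted. As for a further pair of this class, the gap in the conductor-like model of acetonitrile is usually found within 0.6 kcal/mol of the gap in the gas phase; a single barrier is another matter: its median move, 0.4 kcal/mol, is at least twice the gap's, 0.2 kcal/mol; what is counted is what the change of medium does to a pair's gap, not the error of the continuum model. The gap of this pair moves by 0.9 kcal/mol, which lies beyond the 0.6 kcal/mol that covers eight cases of ten; and the order that is called in the gas phase cannot be called in the conductor-like model of acetonitrile.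

How often such an estimate holds was counted on some computed cases of the class; for further cases it may hold less often.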